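A: Take `c1(Cl)c(nc(CCCC)n1Cc1cc2CC[C@](Cc2cc1)([C@]([NH+:5]1CCCC1)([O-:10])OCC(F)(F)F)C)CO.[O:1]=[c:4]1cccc[nH:8]1>>FC(F)(F)CO[C@]([N:5]1CCCC1)([C@@]1(CCc2c(ccc(Cn3c(c(CO)nc3CCCC)Cl)c2)C1)C)[OH:10].[OH:1][c:4]1[n:8]cccc1`. The forecaster thought first of the separated charges on the central carbon, and it reasoned that in the gas phase they should be very unfavourable.

B: Did it count on any relief from the trifluoroethoxy group?

A: Only partly. The forecaster judged that this group would stabilise the alkoxide to a limited degree. It assumed that neutralising the charges would release a great deal of energy.

B: Even with the change to the pyridine tautomer counted in?

A: Even then, in the forecaster's view.

B: Before the barrier, what do the structures themselves demand?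

A: In the substrate, O10 carries the negative charge and N5 the positive one, and H5 sits on N5. In the pyridone, H8 sits on N8 and O1 is double-bonded to C4. O10-H8 and H5-O1 form, while N5-H5 and N8-H8 break.

B: How high should the barrier be, then?

A: The forecaster argued that the oxygen and nitrogen termini of the substrate would sit about as far apart as those of the pyridone. It expected little heavy-atom reorganisation, and it judged the barrier to be mostly the cost of tightening the cycle and moving the protons.

B: And what should the transition state look like around H5?

A: The forecaster reasoned that so downhill a step should have a transition state early for H5. It expected N5-H5 to be only moderately stretched, and it expected H5-O1 to be long still.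

B: Good. Now the calculation. What is the step, as drawn?

A: The change drawn is a proton relay by way of 2-pyridone that turns a zwitterionic tetrahedral adduct into the neutral one.

B: And the numbers, where do they come from?

A: The origin of the energies and geometries is OrbMol v2 (a neural network potential). Values are gas-phase electronic energy, counted from the minimum at the start of the path; at the reactant end the molecules form one complex.

B: How high does the barrier lie?

A: The calculation finds a barrier of 4.3 kcal/mol. The blind guess of 3.0 kcal/mol for the barrier lay 1.3 kcal/mol too low. Only one starting arrangement and conformer of the partners was followed.

B: What is the overall energy change?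

A: The step comes out with a -1.2 kcal/mol reaction energy, from the first minimum to the last, the products lying together as one complex. At this level, and between these minima, the step is less downhill than the forecaster expected.

B: Then the bonds at the saddle point. Begin with H8.

A: Bond orders are of Wiberg's kind, from GFN2-xTB. The reactant has N8-H8 at 1.05 Å at the path's reactant end. The saddle point has an N8-H8 separation of 1.35 Å in the transition structure, with an N8-H8 bond order of 0.36. On the oxygen side it shows O10-H8 of length 1.15 Å at the saddle, with an O10-H8 bond order of 0.50. The product has an O10-H8 length of 0.99 Å at the end of the path.

B: And H5, on the nitrogen side?

A: The reactant has N5-H5 at 1.04 Å at the path's start. The saddle point shows an N5-H5 bond order of 0.71 in the transition structure, with N5-H5 at 1.09 Å at the transition state. The forecast of 1.18 Å for N5-H5 turned out 0.09 Å too long.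

B: Which leaves O1.

A: The product has H5-O1 of length 1.01 Å at the product end. Within the pyridone, the saddle point has an O1-C4 bond order of 1.40 at the saddle. Toward the proton it has an H5-O1 bond order of 0.18, with an H5-O1 length of 1.51 Å in the transition structure. The guess of 1.40 Å for H5-O1 ended up 0.11 Å too short. The potential was built to copy ωB97M-V in def2-TZVPD. The energy of the saddle point was lowered by three tenths of a kcal/mol, to match DFT on like steps. The electronic energies hold no zero-point energy, and a hydrogen moves in this step.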